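`C/[CH:2]=[CH:6]\[CH:9]=[CH2:4].CC(=O)OC[CH:3]=[O:8]`

The ring in which the bonds change has six atoms, C2, C6, C9, C4, O8 and C3, and it can be read off the reaction as drawn: `C/[CH:2]=[CH:6]\[CH:9]=[CH2:4].CC(=O)OC[CH:3]=[O:8]>>CC(=O)OC[C@@H:3]1[C@@H:2](C)[CH:6]=[CH:9][CH2:4][O:8]1`. The step drawn here, read from left to right, is a hetero-Diels-Alder reaction of a diene with a heterodienophile. C2, C6, C9 and C4 are the four carbons of the diene, and a methyl group stands on C2. C3 and O8 are the carbon and the oxygen of the aldehyde group, and the acetoxymethyl group stands on C3. Two bonds form, C2-C3 and C4-O8. In the drawn product, C3-O8 drops to a single bond, as do C2-C6 and C9-C4, while C6-C9 rises to a double bond. The transition state is endo, with the acetoxymethyl group as the reference group.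

How high is the barrier of this step? From which point is it counted, and how does the number respond when the level of theory or the surrounding medium is changed? For the numbers that follow, the level is ωB97M-V/def2-TZVP//B3LYP-D3(BJ)/def2-SVP in the gas phase, the energies are given in electronic energy and a barrier is counted from the separated molecules, unless something else is named. The calculation finds a 27.4 kcal/mol barrier above the separated molecules, in electronic energy at ωB97M-V/def2-TZVP//B3LYP-D3(BJ)/def2-SVP in the gas phase.

The separated molecules are one starting point, and the complex of the two partners is another. The same saddle point carries a 29.7 kcal/mol barrier above the complex of the two partners, in electronic energy at ωB97M-V/def2-TZVP//B3LYP-D3(BJ)/def2-SVP in the gas phase. How far apart do the two zeros lie at the level of the geometries? Counted from the complex of the two partners the barrier in electronic energy at B3LYP-D3(BJ)/def2-SVP in the gas phase is 4.4 kcal/mol higher than counted from the separated molecules. Keep basis-set superposition in mind: with a double-zeta basis, partners that sit close use each other's basis functions, so the complex and the saddle point both come out a few kcal/mol too low relative to the separated molecules.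

The next question concerns the level of theory. With the saddle point and the minima on both sides kept as optimised at B3LYP-D3(BJ)/def2-SVP, the barrier in electronic energy above the separated molecules in the gas phase comes to 21.5 kcal/mol at B3LYP-D3(BJ)/def2-SVP, 20.5 kcal/mol at B3LYP-D3(BJ)/6-31G(d), 27.3 kcal/mol at M06-2X/def2-TZVP, 22.9 kcal/mol at PBE0-D3(BJ)/def2-TZVP and 27.4 kcal/mol at ωB97M-V/def2-TZVP. Two of these levels can also be read as shifts. First, set against B3LYP-D3(BJ)/def2-SVP, M06-2X/def2-TZVP//B3LYP-D3(BJ)/def2-SVP raises the barrier, counted from the separated molecules, by 5.8 kcal/mol; both barriers are in electronic energy in the gas phase. Second, set against B3LYP-D3(BJ)/def2-SVP, PBE0-D3(BJ)/def2-TZVP//B3LYP-D3(BJ)/def2-SVP raises the barrier, counted from the separated molecules, by 1.4 kcal/mol; both barriers are in electronic energy in the gas phase.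

The medium comes last, with two continuum treatments for each of two solvents. Going from the gas phase to a conductor-like polarizable continuum model of toluene at B3LYP-D3(BJ)/def2-SVP, in electronic energy, raises the barrier, counted from the separated molecules, by 1.6 kcal/mol, and going from the gas phase to the SMD (solvation model based on density) continuum model of toluene at B3LYP-D3(BJ)/def2-SVP, in electronic energy, raises the barrier, counted from the separated molecules, by 1.9 kcal/mol. The second solvent supplies the second pair of shifts. Going from the gas phase to a conductor-like polarizable continuum model of acetonitrile at B3LYP-D3(BJ)/def2-SVP, in electronic energy, raises the barrier, counted from the separated molecules, by 3.0 kcal/mol, and going from the gas phase to the SMD (solvation model based on density) continuum model of acetonitrile at B3LYP-D3(BJ)/def2-SVP, in electronic energy, raises the barrier, counted from the separated molecules, by 3.2 kcal/mol.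

Where does the step lead? The product `CC(=O)OC[C@H:3]1[O:8][CH2:4][CH:9]=[CH:6][C@@H:2]1C` holds a six-membered ring with one oxygen atom, and the double bond of that ring lies between C6 and C9. The step has a reaction energy that comes to -24.3 kcal/mol between the minima at the two ends of the path, in electronic energy at ωB97M-V/def2-TZVP//B3LYP-D3(BJ)/def2-SVP in the gas phase. The same path has a reaction energy that comes to -21.4 kcal/mol between the minima at the two ends of the path, in electronic energy at B3LYP-D3(BJ)/def2-SVP in the gas phase.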